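I have the drawing in front of me: `CC(C)(C)/[CH:8]=[O+:1]/[BH3-:4]>>CC(C)(C)[CH2:8][O:1][BH2:4]`. The forecaster thought at once of an adduct in which the oxygen had already given a lone pair to boron. The step drawn here, read from left to right, is a hydride shift from boron to carbon in the Lewis adduct of a borane and a carbonyl compound.

I read the structures slowly before going on. On the left, O1 carries a formal plus charge and B4 a formal minus charge. B4 holds three hydrogens, and H4 is one of them. C8 holds one hydrogen and the tert-butyl group, and it is doubly bonded to O1. On the right, the former H4 is bonded to C8 and B4 keeps two hydrogens. Both formal charges are gone. H4-C8 forms, B4-H4 breaks, and C8-O1 drops to a single bond.

Now the forecast, step by step. The forecaster reasoned that C8 should be strongly electrophilic in this activated unit. It reasoned that the two charges would cancel in the product, and that the step should run strongly downhill. The forecaster pictured H4 as held close to C8 from the outset. That head start should keep the barrier down. The forecaster argued that the pull of C8 would help in the same direction. A hydrogen pinned near the carbonyl plane would still have to reach C8 from the side, so the shift should still cost energy. The forecaster expected the tert-butyl group to stay remote from the moving hydrogen. Its electron donation should ease the cationic carbon and nudge the barrier up, though only slightly. The forecaster concluded that these opposing effects would give one definite barrier. A strongly downhill step should have a transition state that looks like the reactant. The forecaster expected B4-H4 to be stretched only modestly. It expected H4-C8 to be still long, and the carbonyl to be still largely double. The forecaster concluded that the transition state would be early.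

I write that down and turn to the calculation. How high is the climb? What follows is electronic energy at ωB97M-V/def2-TZVP on geometries from B3LYP-D3(BJ)/def2-SVP in the gas phase wherever nothing else is named, with each barrier counted from the reactant at its lowest located minimum. The calculation gives a barrier of 13.6 kcal/mol in electronic energy above the reactant at its lowest located minimum at ωB97M-V/def2-TZVP//B3LYP-D3(BJ)/def2-SVP in the gas phase. The blind forecast of 11.0 kcal/mol for the barrier in electronic energy above the reactant at its lowest located minimum at ωB97M-V/def2-TZVP//B3LYP-D3(BJ)/def2-SVP in the gas phase was 2.6 kcal/mol too low.

Then the whole step. It comes out at a -37.8 kcal/mol reaction energy in electronic energy between the separate, relaxed molecules of the two sides at ωB97M-V/def2-TZVP//B3LYP-D3(BJ)/def2-SVP in the gas phase. The path has a single stage.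

Next I take the bond that must break. I begin with B4-H4 measuring 1.22 Å at the reactant end of the path. Then comes B4-H4 measuring 1.24 Å at the transition state. The forecast of 1.32 Å for B4-H4 was 0.08 Å too long, which counts as a hit.

Now the bond that must form. The computed path ends on H4-C8 measuring 1.10 Å at the product end of the path. Against that stands H4-C8 measuring 2.09 Å at the transition state. The forecast of 1.50 Å for H4-C8 was 0.59 Å too short.

Lengths are done, so I go to the electrons. Bond orders are Wiberg bond orders in the IAO basis and charges are IAO charges, at B3LYP-D3(BJ)/def2-SVP. The saddle point carries a bond order of 0.88 for B4-H4 at the transition state and a bond order of 0.06 for H4-C8. The two bonds at oxygen come next, and I read a bond order of 1.53 for C8-O1 and a bond order of 0.54 for B4-O1.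

Charges are my next stop, each atom at both points. Boron comes as B4 with a charge of -0.25 e at the reactant end of the path and B4 with a charge of -0.20 e at the transition state. The moving hydrogen comes as H4 with a charge of -0.02 e at the reactant end of the path and H4 with a charge of -0.03 e at the transition state. The receiving carbon comes as C8 with a charge of 0.29 e at the reactant end of the path and C8 with a charge of 0.33 e at the transition state.

One question remains. How far have the two bonds come at the top of the climb? B4-H4 has made 9% of its change in bond order. H4-C8 has made 4% of its change in bond order. The two forming and breaking bonds have made 6% of their change in bond order on average. The blind forecast that the transition state would be early holds: this is an early transition state.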